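`CC[N:6]=[N+:8]=[N-:7].FC(F)(F)OC[C:4]#[CH:1]>>CC[n:6]1[n:8][n:7][c:4](COC(F)(F)F)[cH:1]1`

`CC[N:6]=[N+:8]=[N-:7].C1COC(C[C:4]#[CH:1])O1>>CC[n:6]1[n:8][n:7][c:4](CC2OCCO2)[cH:1]1`

Each of the two reactions drawn here, read from left to right, is a 1,3-dipolar cycloaddition of an azide to an alkyne.

The single change between the two structures lies on the alkyne: the trifluoromethoxy member carries a trifluoromethoxy group where the 1,3-dioxolan-2-yl member carries a 1,3-dioxolan-2-yl group. The trifluoromethoxy group is an oxygen atom bonded to a carbon with three fluorine atoms. The 1,3-dioxolan-2-yl group is a five-membered ring of two oxygen atoms and three carbon atoms. The azide is the same molecule in both reactions, ethyl azide, a chain of three nitrogen atoms with the ethyl group on N6, N8 in the middle and N7 at the free end. Each alkyne is terminal: C1 bears a hydrogen and C4 bears a methylene carbon. The changed group stands on that methylene carbon, one carbon away from C4, an atom that gains a bond. Two bonds form in both reactions, N6-C1 and N7-C4, and they close a ring of the three nitrogen atoms and the two alkyne carbons. As drawn, no bond breaks: the triple bond C1-C4 becomes a ring bond, and N6-N8 and N8-N7 stay in the ring. Each product is a triazole with five ring atoms, carrying the ethyl group on a ring nitrogen, a hydrogen on one ring carbon and the side chain with the changed group on the other.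

For either member a barrier is the height above the separated molecules; the level B3LYP-D3(BJ)/def2-SVP and the gas phase hold for every barrier here; one set of geometries, from B3LYP-D3(BJ)/def2-SVP, serves both kinds of energy, and the harmonic frequencies come from there too; a gap is called only where it is larger than 1.0 kcal/mol; a free energy here means 298.15 K and an ideal gas at 1 atm for every molecule; the free energy, unlike the electronic energy, counts that two separate molecules give up free motion to reach one saddle point. In electronic energy the barrier is 11.1 kcal/mol for the trifluoromethoxy member and 14.7 kcal/mol for the 1,3-dioxolan-2-yl member: the trifluoromethoxy member has the lower one, by 3.6 kcal/mol. The trifluoromethoxy member comes to a barrier of 22.9 kcal/mol in free energy, the 1,3-dioxolan-2-yl member to one of 25.5 kcal/mol, a gap of 2.6 kcal/mol with the trifluoromethoxy member as the lower. The trifluoromethoxy member's barrier moves by +11.8 kcal/mol from electronic energy to free energy, the 1,3-dioxolan-2-yl member's by +10.8 kcal/mol: the gap (the 1,3-dioxolan-2-yl member's barrier less the trifluoromethoxy member's) goes from +3.6 kcal/mol to +2.6 kcal/mol and so moves by 1.0 kcal/mol. With 420 pairs of 327 reactions of this class counted, by size, the median move is 12.5 kcal/mol for a barrier and 0.5 kcal/mol for a gap, and eight gaps of ten move by 1.0 kcal/mol or less; the order that is called in electronic energy, in 226 pairs, stands in free energy in 165, is turned round in 3 and is too close to call in 58; the count holds this pair too. When a further pair of the class is taken up, the estimate of the gap in free energy is the gap in electronic energy, to within 1.0 kcal/mol in eight cases of ten; a single barrier is another matter: its median move, 12.5 kcal/mol, is at least twice the gap's, 0.5 kcal/mol; these numbers are on the change of the kind of energy alone, not on how true the harmonic treatment is. With 1.0 kcal/mol, the move of this pair's gap lies within the 1.0 kcal/mol that eight of ten keep; and the order stands: the lower barrier is the trifluoromethoxy member's in electronic energy and in free energy.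

How often such an estimate holds was counted on some computed cases of the class; for further cases it may hold less often.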